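In `C[C:9](=[O:1])[CH:4]=[C:7]=[O:3].[CH:5]#[CH:6]>>C[c:9]1[o:1][cH:5][cH:6][c:7](=[O:3])[cH:4]1`, the bonds to be made are O1-C5 and C7-C6, and no bond between two atoms has to be broken outright.

The step drawn here, read from left to right, is a [4+2] cycloaddition of an alpha-oxoketene with an alkyne to a 4H-pyran-4-one.

What is each molecule? On the left stands `C[C:9](=[O:1])[CH:4]=[C:7]=[O:3]`, a ketene: C7 carries O3 and is double-bonded to C4, and C4 carries one hydrogen and an acetyl group, whose carbon C9 holds O1 and a methyl group. Its partner is `[CH:5]#[CH:6]`, acetylene, with one hydrogen on each of C5 and C6. On the right stands one molecule, `Cc1cc(=O)cco1`.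

What becomes of the bonds between the old neighbours, as drawn? O1-C9 drops to a single bond and C9-C4 rises to a double bond. C4-C7 drops to a single bond, and C5-C6 drops to a double bond.

Which ring results? It has six atoms: O1, C5, C6, C7, C4 and C9, and O3 stands outside it as the carbonyl oxygen on C7.

All energies are electronic energies in the gas phase; a reaction energy is the difference between the separate, relaxed molecules of the two sides; both levels are run on one set of geometries, from B3LYP-D3(BJ)/def2-SVP. The reaction energy of this step is -65.0 kcal/mol at B3LYP-D3(BJ)/def2-SVP, -57.5 kcal/mol at B3LYP-D3(BJ)/def2-TZVP; that is a shift of +7.5 kcal/mol. Within the class, over 277 counted steps, the median shift is +7.7 kcal/mol and eight of ten fall between +7.0 kcal/mol and +8.8 kcal/mol; this step is among those counted and lies inside that span. On a further step of the class, the reaction energy at B3LYP-D3(BJ)/def2-TZVP is estimated as the one at B3LYP-D3(BJ)/def2-SVP plus 7.7 kcal/mol; 1.1 kcal/mol is the margin, that span's farthest reach from its median; such a margin covers the move from one level to the other and says nothing of the error left at the second. On this step: -65.0 kcal/mol plus 7.7 kcal/mol gives -57.3 kcal/mol, against -57.5 kcal/mol at B3LYP-D3(BJ)/def2-TZVP, 0.2 kcal/mol away, inside the margin.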